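Notes to self, one amidine step. The forecaster had the structures in front of it, the bonds that change, the level and the medium, and it had no number from the calculation: no energy, no length, no bond order. Everything it said about this step had to come from the drawing. Here is that drawing: `CC[N:5](/[CH:8]=[N:1]/CC(C)C)[C:7](C)=O>>CC/[N:5]=[CH:8]/[N:1](CC(C)C)[C:7](C)=O`.

The step drawn here, read from left to right, is a 1,3-shift of an acyl group between the two nitrogens of an amidine.

Start with who is bonded to whom. On the left, N5 carries an ethyl group, the methine carbon C8 and the acetyl group, attached through its carbonyl carbon C7. C8 is double-bonded to N1, and N1 carries an isobutyl group. On the right, C7 stands on N1, which keeps its isobutyl group and is singly bonded to C8. N5 is left with its ethyl group and a double bond to C8. C7 keeps its methyl group and its carbonyl oxygen on both sides, and no formal charge is drawn at either end. So C7-N1 forms and C7-N5 breaks, while N5-C8 rises to a double bond and C8-N1 drops to a single bond. N5 and N1 are both attached to C8, so the acetyl group moves between two atoms that share one neighbour.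

Now the forecaster's reasoning. The forecaster judged ethyl and isobutyl to be simple primary alkyl groups of nearly equal donor strength. It concluded that reactant and product should lie close in energy. The forecaster reasoned that such an even shift would put the transition state about midway along the path, a central one.

The barrier was the next question. The forecaster expected C7 to pass through a partly tetrahedral arrangement, with amide conjugation lost on the way up. It thought the lone pair on N1 would attack C7 as a good nucleophile, and that this should take a little off the cost. The forecaster concluded that the barrier would stand above conformational barriers and below the point where bond homolysis would compete.

The forecaster pictured a symmetric transition state with a tetrahedral-like C7. Both partial bonds at C7 should be stretched beyond a normal single bond and still stop short of broken. It expected C7-N1 to come out marginally longer than C7-N5, and it argued, mistakenly, that a slightly uphill or level shift would give that; by Hammond's postulate an uphill shift points to the forming bond being the shorter, and a level one to about equal lengths.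

That was all from the drawing, and the calculation comes next. Begin at the acyl carbon, with the bond that has to go. It starts out as C7-N5 at 1.41 Å at the reactant end of the path. The calculation then has C7-N5 at 1.76 Å at the transition state. The forecast of 1.93 Å for C7-N5 is 0.17 Å longer than the calculated value.

On to the new bond, which ends as C7-N1 at 1.41 Å at the product end of the path. The optimised structure on the way there has C7-N1 at 1.69 Å at the transition state. The forecast of 1.97 Å for C7-N1 is 0.28 Å longer than the calculated value. C7-N1 at the transition state, 1.69 Å, is shorter than C7-N5, 1.76 Å. The forecast that C7-N1 would be the longer of the two does not hold.

Next, the energies. Unless something else is named, barriers are counted from the reactant at its lowest located minimum and given in electronic energy with zero-point energy, in the gas phase, at ωB97M-V/def2-TZVP//B3LYP-D3(BJ)/def2-SVP. The step itself carries a 0.5 kcal/mol reaction energy at ωB97M-V/def2-TZVP//B3LYP-D3(BJ)/def2-SVP in the gas phase, in electronic energy with zero-point energy, between the reactant and the product, each at its lowest located minimum in the calculation. The computed climb comes out as a barrier of 39.4 kcal/mol at ωB97M-V/def2-TZVP//B3LYP-D3(BJ)/def2-SVP in the gas phase, in electronic energy with zero-point energy, above the reactant at its lowest located minimum. The blind forecast of 28.0 kcal/mol for the barrier in electronic energy with zero-point energy above the reactant at its lowest located minimum at ωB97M-V/def2-TZVP//B3LYP-D3(BJ)/def2-SVP in the gas phase lies 11.4 kcal/mol under the calculated value.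

What remains is how far the bonds have come. By bond order is meant the Wiberg bond order in the IAO basis, by charge the IAO charge, at B3LYP-D3(BJ)/def2-SVP. At C7 the calculation shows C7-N1 with a bond order of 0.63 at the transition state and C7-N5 with a bond order of 0.55. At C8 the partners are N5-C8 with a bond order of 1.46 and C8-N1 with a bond order of 1.45.

Charges next, each atom with its two values side by side. C7 carries 0.43 e on C7 at the reactant end of the path and 0.45 e on C7 at the transition state. N5 carries -0.17 e on N5 at the reactant end of the path and -0.25 e on N5 at the transition state. N1 carries -0.33 e on N1 at the reactant end of the path and -0.22 e on N1 at the transition state.

Then the position on the path. C7-N1 stands at 56% of its change in bond order, and C7-N5 stands at 50% of its change in bond order. The two forming and breaking bonds have made 53% of their change in bond order on average, and the calculation adds a synchronicity of 0.95 at the transition state. The blind forecast that the transition state would be central holds: this is a central transition state.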